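The groups at the reacting atoms can be read directly from the drawing, `CCC/[C:9]([CH:2]=[C:1](C)[CH3:4])=[N:5]\C>>CCC/[C:9](=[CH:2]/[C:1](C)=[CH2:4])[NH:5]C`. C9 bears a propyl chain and is doubly bonded to N5, which carries a methyl group. C2 carries one hydrogen and links C9 to C1. C1 is doubly bonded to C2 and bears two methyl groups, and one of these, with C4 as its carbon, holds H4. The atoms C4, C1, C2, C9 and N5 make a chain of five, with H4 as the atom that passes from one end to the other. The step drawn here, read from left to right, is a [1,5] sigmatropic shift of hydrogen from a methyl group, cis to the imine carbon and facing the lone pair of nitrogen, to the nitrogen of a 1-azadiene, giving a dienamine. H4-N5 forms and H4-C4 breaks. In the drawing C1-C2 and C9-N5 each drop to a single bond, while C4-C1 and C2-C9 each rise to a double bond.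

The forecaster reasoned that the barrier would come from H4 having to pass through a bridging position while electron density reorganized along the whole chain. The forecaster argued that H4-C4 would change first, because that carbon-hydrogen bond was strong and nitrogen a good acceptor. The forecaster pictured H4 closer to N5 than to C4 at the transition state, and it judged that transition state late. The forecaster expected one concerted passage with no intermediate plateau.

The setting, unless another is named: electronic energy, B3LYP-D3(BJ)/def2-SVP, the gas phase, with a barrier measured from the minimum at the reactant end of the path. Bond orders are Wiberg bond orders in the IAO basis. Take H4 with C4 and N5: 4% into the stretch of the path in which the bonds change, the electronic energy at B3LYP-D3(BJ)/def2-SVP in the gas phase stands at 8.3 kcal/mol above the minimum at the reactant end of the path; H4-N5 is 1.91 Å long (bond order 0.06), H4-C4 is 1.10 Å long (0.88). Where does the transition state lie? 44% of the stretch of the path in which the bonds change lies before the transition state. For the character of this point, the blind forecast that the transition state would be late does not hold: early or late is judged here by the bond orders: on average the two forming and breaking bonds have come 52% of their way at the transition state (early under 40%, late over 60%), which makes it central; the place on the way, in per cent of the stretch, is a second measure. What do H4-N5 and H4-C4 look like at the transition state? 44% into the stretch of the path in which the bonds change, the electronic energy at B3LYP-D3(BJ)/def2-SVP in the gas phase stands at 23.1 kcal/mol above the minimum at the reactant end of the path; H4-N5 is 1.31 Å long (bond order 0.45), H4-C4 is 1.40 Å long (0.45). At the transition state, H4-C4 and H4-N5 are about equally far along. Along the stretch as a whole, H4-C4 is half changed at 43% of the stretch of the path in which the bonds change, and H4-N5 is half changed at 44% of that stretch. As to the sequence of the two bonds, the blind forecast that H4-C4 would change before H4-N5 along the path stays open: the calculation does not settle it. The forecast that the path would run in one stage holds: along the path the bonds change in one stage.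

The climb to the transition state can be stated at two levels. A single-point treatment of the same geometries gives a 27.4 kcal/mol barrier in electronic energy above the minimum at the reactant end of the path at ωB97M-V/def2-TZVP//B3LYP-D3(BJ)/def2-SVP in the gas phase. The path's own profile carries a 23.1 kcal/mol barrier in electronic energy above the minimum at the reactant end of the path at B3LYP-D3(BJ)/def2-SVP in the gas phase. The blind forecast of 33.0 kcal/mol for the barrier in electronic energy above the minimum at the reactant end of the path at B3LYP-D3(BJ)/def2-SVP in the gas phase came out 9.9 kcal/mol too high.

Then come H4-N5 and H4-C4 once more: 94% into the stretch of the path in which the bonds change, the electronic energy at B3LYP-D3(BJ)/def2-SVP in the gas phase stands at 8.9 kcal/mol above the minimum at the reactant end of the path; H4-N5 is 1.02 Å long (bond order 0.82), H4-C4 is 1.90 Å long (0.06). At 94% of that stretch the path is not yet at its end: the energy there lies 7.0 kcal/mol above the minimum at the product end of the path. The calculation arrives at a reaction energy that comes to 1.9 kcal/mol in electronic energy between the minima at the two ends of the path at B3LYP-D3(BJ)/def2-SVP in the gas phase.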